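In `C[C:5]#[N+:6][N-:2][C:4](C(F)(F)F)=[CH2:1]>>C[C:5]1=[N:6][N:2]=[C:4](C(F)(F)F)[CH2:1]1`, one bond has to form, C5-C1, and no bond has to break. C5 carries the methyl group, and C1 is the methylene end of the vinyl unit. C4 carries the trifluoromethyl group and is bonded to C1.

As drawn, from left to right, this step is a 1,5-electrocyclisation of an N-vinyl nitrile imine.

What else differs between the two drawings? C5-N6 is drawn triple on the left and double on the right. N2-C4 rises to a double bond, and C4-C1 drops to a single bond. The formal charges on N6 and N2 are gone on the right. The product is a five-membered ring.

How close are C5 and C1 at the saddle point, and how far has their new bond come there? Bond orders are Wiberg bond orders in the IAO basis and charges are IAO charges, at B3LYP-D3(BJ)/def2-SVP. The optimised saddle point has a C5-C1 distance of 2.38 Å at the transition state and a C5-C1 bond order of 0.35. For comparison, the finished ring bond has a C5-C1 distance of 1.51 Å at the product end of the path. C5-C1 has covered 28% of the way to its product bond order at the transition state. This is an early transition state.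

Does the path pause anywhere between its two ends? The path runs in one stage, through a saddle point with a single imaginary frequency of 483i cm-1.

What of the bonds that reorganise around the new link? On the nitrogen side, the computed structure has a C5-N6 bond order of 2.08 at the transition state and an N2-N6 bond order of 1.31. On the vinyl side, it has an N2-C4 bond order of 1.36 and a C4-C1 bond order of 1.50.

Does charge pass between the two carbons that are joining? The carbon with the methyl group has 0.05 e on C5 at the reactant end of the path and 0.10 e on C5 at the transition state. The methylene end has -0.37 e on C1 at the reactant end of the path and -0.37 e on C1 at the transition state.

How high is the climb to this saddle point? What follows is electronic energy at ωB97M-V/def2-TZVP on geometries from B3LYP-D3(BJ)/def2-SVP in the gas phase wherever nothing else is named, with each barrier counted from the reactant at its lowest located minimum. The calculation gives a barrier of 17.1 kcal/mol in electronic energy above the reactant at its lowest located minimum at ωB97M-V/def2-TZVP//B3LYP-D3(BJ)/def2-SVP in the gas phase.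

Does a surrounding medium move that barrier? Going from the gas phase to the SMD (solvation model based on density) continuum model of acetonitrile at B3LYP-D3(BJ)/def2-SVP, in electronic energy, moves the barrier, counted from the reactant at its lowest located minimum, by 0.5 kcal/mol, which counts as about the same. For the nonpolar-named alternative, toluene, the same question has this answer: going from the gas phase to the SMD (solvation model based on density) continuum model of toluene at B3LYP-D3(BJ)/def2-SVP, in electronic energy, moves the barrier, counted from the reactant at its lowest located minimum, by 0.9 kcal/mol, which counts as about the same.

Where does the step end, once the ring is closed? The two sides lie apart by a -46.6 kcal/mol reaction energy in electronic energy between the separate, relaxed molecules of the two sides at ωB97M-V/def2-TZVP//B3LYP-D3(BJ)/def2-SVP in the gas phase.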